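`O=C[C:4]([CH:3]=[CH2:8])=[CH2:9].C1CC1[CH:7]=[S:6]`

Six atoms make up the ring in which the bonds change: C9, C4, C3 and C8 of the diene `C=CC(=C)C=O`, with C7 and S6 of the thioaldehyde `S=CC1CC1`. The step as drawn is `O=C[C:4]([CH:3]=[CH2:8])=[CH2:9].C1CC1[CH:7]=[S:6]>>O=C[C:4]1=[CH:3][CH2:8][S:6][C@H:7](C2CC2)[CH2:9]1`. Two bonds form, C9-C7 and C8-S6, while C7-S6, C4-C9 and C3-C8 drop to single bonds and C4-C3 rises to a double bond. A second reaction has the thioaldehyde `[S:6]=[CH:7]c1ccccc1` as its partner, with the same diene. The one change is the group on C7, cyclopropyl in one member and phenyl in the other. That group sits directly on a reacting atom, one that takes up a new bond to C9 and stays bonded to S6.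

How high is the barrier with each group? And what happens at the transition state, at the new bond on C7 and at the new bond on its neighbour S6? What follows is electronic energy at ωB97M-V/def2-TZVP on geometries from B3LYP-D3(BJ)/def2-SVP in the gas phase, with each barrier counted from the separated molecules, wherever nothing else is named. With the group exchanged on C7, from the cyclopropyl member to the phenyl member the barrier in electronic energy above the separated molecules at ωB97M-V/def2-TZVP//B3LYP-D3(BJ)/def2-SVP in the gas phase goes down by 1.6 kcal/mol, from 8.4 kcal/mol to 6.8 kcal/mol.

Each transition state is endo, with the group on C7 as reference. By bond order is meant the Wiberg bond order in the IAO basis, at B3LYP-D3(BJ)/def2-SVP. C9-C7 closes on the atom that carries the group, and this bond is the one to ask about next. How far has it come in each member, and how far have the two forming bonds come on average? The two members are about the same in the mean share of their change in bond order that the two forming bonds have made and the share of its change in bond order that C9-C7 has made, all at the transition state. C8-S6 closes on S6, one atom away from the group. How far has this bond come? The share of its change in bond order that C8-S6 has made at the transition state of the phenyl member, 34%, is larger than that at the transition state of the cyclopropyl member, 27%. Within the phenyl member the two new bonds can be set side by side: at the transition state of the phenyl member, C8-S6 and C9-C7 are about equally far along. How evenly do the two bonds change in each member? The synchronicity at the transition state of the cyclopropyl member, 0.90, is smaller than that at the transition state of the phenyl member, 0.98. As for the place of these structures on the path, the transition state is early in both members.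

Both steps end in a six-membered ring containing sulfur, `O=C[C:4]1=[CH:3][CH2:8][S:6][C@H:7](C2CC2)[CH2:9]1` and `O=C[C:4]1=[CH:3][CH2:8][S:6][C@H:7](c2ccccc2)[CH2:9]1`, with the double bond now between C4 and C3. Where do the two members stand at that end of the path? The reaction energy in electronic energy between the separate, relaxed molecules of the two sides at ωB97M-V/def2-TZVP//B3LYP-D3(BJ)/def2-SVP in the gas phase for the cyclopropyl member, -44.6 kcal/mol, and that for the phenyl member, -44.0 kcal/mol, are about the same. And the two barriers with the method used for the geometries? The barrier in electronic energy above the separated molecules at B3LYP-D3(BJ)/def2-SVP in the gas phase for the cyclopropyl member, 2.3 kcal/mol, is higher than that for the phenyl member, 0.9 kcal/mol.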